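Let us start at the board with the vinyl member, drawn with its labels: `C=C/[CH:5]=[N+:8](/C)[CH2-:1].C[C:9]#[C:10]CO>>C=C[C@@H:5]1[N:8](C)[CH2:1][C:10](CO)=[C:9]1C`. On C5 sit the vinyl group and one hydrogen. N8 carries the formal positive charge and a methyl group, and C1 is a bare methylene end with the formal negative charge. The partner is the alkyne `C[C:9]#[C:10]CO`, with a methyl group on C9 and a hydroxymethyl group on C10, and it serves in all four members.

Two bonds form, C5-C9 and C1-C10. They close a ring of five atoms in the drawn product, made up of C5, N8, C1, C10 and C9, and C9-C10 stands in that ring as a double bond, while C5-N8 drops from a double to a single bond.

Now we change one thing, the group on C5. That gives the methyl member `[CH2-:1]/[N+:8](C)=[CH:5]\C`, the ethyl member `[CH2-:1]/[N+:8](C)=[CH:5]\CC` and the acetyl member `[CH2-:1]/[N+:8](C)=[CH:5]\[C:2](C)=[O:3]`. The varied group therefore stands directly on an atom that takes a new bond, while C1 stays a methylene end throughout. We can sort the four as drawn. Methyl and ethyl put a saturated carbon on C5. Vinyl puts a carbon of a carbon-carbon double bond there, and acetyl puts C2 there, the carbon of a double bond to O3.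

What would one expect from the structures alone? The forecaster reasoned that the alkyne would be neither strongly electron-poor nor electron-rich, and that the filled frontier orbital of the dipole would govern the reaction. A methyl group should push a little electron density into the dipole, and it should give the lowest barrier of the four. The forecaster judged that an ethyl group would behave almost like methyl and would add some conformational cost, which would place it just above methyl. A vinyl group should conjugate with the dipole and stabilise the reactant, and part of that stabilisation should be lost as C5 rehybridises, so the vinyl member should stand clearly above the alkyl pair. The acetyl carbonyl was expected to draw electron density from the dipole and to lower its filled frontier orbital, and the forecaster concluded that the acetyl member would have the highest barrier.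

Let us turn to the calculation: here the level is ωB97M-V/def2-TZVP//B3LYP-D3(BJ)/def2-SVP in the gas phase, energies are told in electronic energy and a barrier is measured from the separated molecules, save where something else is named. As to the climb itself, the blind forecast that the barriers would rise in the order the methyl member, the ethyl member, the vinyl member and the acetyl member holds as far as the calculation tells them apart: in rising order of the barrier in electronic energy above the separated molecules at ωB97M-V/def2-TZVP//B3LYP-D3(BJ)/def2-SVP in the gas phase: the vinyl member, 1.1 kcal/mol, and the methyl member, 2.0 kcal/mol, and the ethyl member, 2.1 kcal/mol, about the same; the acetyl member, 6.7 kcal/mol. At this level, though, the guess that the vinyl member would stand clearly above the alkyl pair does not hold. Across the four members we have a range of 5.6 kcal/mol between the lowest and the highest value of the barrier in electronic energy above the separated molecules at ωB97M-V/def2-TZVP//B3LYP-D3(BJ)/def2-SVP in the gas phase in the series.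

Which other quantity changes from member to member along with the barrier? We take the reaction energy to begin with. In rising order of the reaction energy in electronic energy between the separate, relaxed molecules of the two sides at ωB97M-V/def2-TZVP//B3LYP-D3(BJ)/def2-SVP in the gas phase: the ethyl member, -85.9 kcal/mol, and the methyl member, -85.1 kcal/mol, about the same; the vinyl member, -82.3 kcal/mol; the acetyl member, -71.3 kcal/mol.

Next we ask how far the two new bonds have come at the saddle point. Bond orders are Wiberg bond orders in the IAO basis, at B3LYP-D3(BJ)/def2-SVP. The transition state is early in all four members. How evenly do the two new bonds share the change? In rising order of the synchronicity at the transition state: the acetyl member, 0.77, and the vinyl member, 0.79, about the same; the ethyl member, 1.00, and the methyl member, 1.00, about the same.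

Let us look at the saturated pair on its own. C5-C9 and C1-C10 are about equally far along at the transition state of the methyl member, and the two forming bonds have made 21% of their change in bond order on average at the transition state of the methyl member. At the transition state of the ethyl member, C5-C9 and C1-C10 are about equally far along, and the two forming bonds have made 19% of their change in bond order on average at the transition state of the ethyl member.

Now the two members whose group on C5 holds a double bond, taken bond by bond. For the vinyl group, C5-C9 has made 17% of its change in bond order at the transition state of the vinyl member, and C1-C10 has made 26% of its change in bond order. Turning to the acetyl group, C5-C9 has made 19% of its change in bond order at the transition state of the acetyl member, and C1-C10 has made 30% of its change in bond order.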